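Start with what sits on the reacting atoms, and keep the drawing in front of you: `C/[CH:6]=[N+:1](/C)[O-:7].CO/[CH:4]=[CH:9]/C>>CO[C@@H:4]1[O:7][N:1](C)[C@H:6](C)[C@H:9]1C`. C6 carries a methyl group and a hydrogen, and it is double-bonded to N1, which bears the second methyl group and the negatively charged O7. On the other partner, C4 carries a methoxy group and C9 carries a methyl group.

The step drawn here, read from left to right, is a 1,3-dipolar cycloaddition of a nitrone to an alkene.

What must happen, then? Two bonds form, C6-C9 and O7-C4, and the product holds a ring of five atoms: C4, O7, N1, C6 and C9.

What would you predict from that alone? The forecaster reasoned that the methoxy group on C4 should help the oxygen end of the dipole engage. It reasoned that the new C6-C9 bond would join two substituted carbons at some cost. The forecaster thought that the nitrone carried no activating group. It concluded that this should be an ordinary case. The forecaster reasoned that two sigma bonds in place of two pi bonds should make the step clearly exothermic. It expected the substituents on neighbouring ring atoms to take back part of that gain.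

Now, how high is the climb? The setting, unless another is named: electronic energy, ωB97M-V/def2-TZVP//B3LYP-D3(BJ)/def2-SVP, the gas phase, with a barrier measured from the separated molecules. The calculation gives a barrier of 14.9 kcal/mol above the separated molecules, in electronic energy at ωB97M-V/def2-TZVP//B3LYP-D3(BJ)/def2-SVP in the gas phase. The blind forecast of 15.5 kcal/mol for the barrier in electronic energy above the separated molecules at ωB97M-V/def2-TZVP//B3LYP-D3(BJ)/def2-SVP in the gas phase proved 0.6 kcal/mol too high, which counts as a hit.

From where do you count, though? Two partners can start apart, or from the complex they form. Take that complex as your starting point, and the same saddle point presents a barrier of 20.2 kcal/mol above the complex of the two partners, in electronic energy at ωB97M-V/def2-TZVP//B3LYP-D3(BJ)/def2-SVP in the gas phase. How far apart do the two starting points lie at the level that made the geometries? Counted from the complex of the two partners the barrier in electronic energy at B3LYP-D3(BJ)/def2-SVP in the gas phase is 7.6 kcal/mol higher than counted from the separated molecules. Keep basis-set superposition in mind: with a double-zeta basis, partners that sit close use each other's basis functions, so the complex and the saddle point both come out a few kcal/mol too low relative to the separated molecules.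

What happens if you keep the geometries and change only the method? Keeping the structures of the saddle point and of the minima on both sides as B3LYP-D3(BJ)/def2-SVP gave them, the barrier in electronic energy above the separated molecules in the gas phase is 9.2 kcal/mol at B3LYP-D3(BJ)/def2-SVP, 9.5 kcal/mol at B3LYP-D3(BJ)/6-31G(d), 13.4 kcal/mol at PBE0-D3(BJ)/def2-TZVP, 17.2 kcal/mol at ωB97X-D/def2-TZVP and 14.9 kcal/mol at ωB97M-V/def2-TZVP. Now read these one at a time against the level that made the geometries. With the functional kept, set against B3LYP-D3(BJ)/def2-SVP, B3LYP-D3(BJ)/6-31G(d)//B3LYP-D3(BJ)/def2-SVP moves the barrier, counted from the separated molecules, by 0.3 kcal/mol: the two values count as about the same; both barriers are in electronic energy in the gas phase. Another functional brings its own shift: set against B3LYP-D3(BJ)/def2-SVP, PBE0-D3(BJ)/def2-TZVP//B3LYP-D3(BJ)/def2-SVP raises the barrier, counted from the separated molecules, by 4.2 kcal/mol; both barriers are in electronic energy in the gas phase. A third comparison completes the set: set against B3LYP-D3(BJ)/def2-SVP, ωB97X-D/def2-TZVP//B3LYP-D3(BJ)/def2-SVP raises the barrier, counted from the separated molecules, by 8.0 kcal/mol; both barriers are in electronic energy in the gas phase.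

Where does the step lead? The step delivers a -32.3 kcal/mol reaction energy between the minima at the two ends of the path, in electronic energy at ωB97M-V/def2-TZVP//B3LYP-D3(BJ)/def2-SVP in the gas phase. It also has a -25.5 kcal/mol reaction energy between the minima at the two ends of the path, in electronic energy at B3LYP-D3(BJ)/def2-SVP in the gas phase. The two sides carry a -37.5 kcal/mol reaction energy between the separate, relaxed molecules of the two sides, in electronic energy at ωB97M-V/def2-TZVP//B3LYP-D3(BJ)/def2-SVP in the gas phase. The blind forecast of -25.0 kcal/mol for the reaction energy in electronic energy between the separate, relaxed molecules of the two sides at ωB97M-V/def2-TZVP//B3LYP-D3(BJ)/def2-SVP in the gas phase proved 12.5 kcal/mol too high.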